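`N#CC[N:3]=[N+:9]=[N-:5].C[C:6]#[C:8]c1ccc(C#N)cc1`

Notes on this step, for later. Two bonds have to be made, N3-C6 and N5-C8, and no bond has to be broken. Here is the reaction as drawn: `N#CC[N:3]=[N+:9]=[N-:5].C[C:6]#[C:8]c1ccc(C#N)cc1>>C[c:6]1[n:3](CC#N)[n:9][n:5][c:8]1-c1ccc(C#N)cc1`. N3 is the azide nitrogen that carries the cyanomethyl group, N9 is the central nitrogen with the formal plus charge, and N5 is the terminal nitrogen with the formal minus charge. On the alkyne, C6 carries the methyl group and C8 carries the para-cyanophenyl ring. N3-C6 joins the substituted azide nitrogen to the methyl-bearing alkyne carbon, and N5-C8 joins the terminal azide nitrogen to the aryl-bearing alkyne carbon. C6-C8 is a triple bond on the left of the arrow and a ring bond on the right, and N3-N9 and N9-N5 are each a double bond on the left and a ring bond on the right. So N3, N9 and N5 from the azide and C6 and C8 from the alkyne make up the new ring. The product as drawn has a five-membered ring of three nitrogens and two carbons. Both cyano groups are drawn alike on the two sides. As drawn, from left to right, this step is a 1,3-dipolar cycloaddition of an azide to an alkyne.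

Two conventions before the path. What follows is electronic energy at B3LYP-D3(BJ)/def2-SVP in the gas phase, with each barrier counted from the complex of the two partners, wherever nothing else is named. By bond order is meant the Wiberg bond order in the IAO basis, by charge the IAO charge.

Now the path, from the reactant end. Where does the transition state lie? The transition state is reached at 29% of the stretch of the path in which the bonds change. The pairs to watch at this point are N3 with C6 and N5 with C8: 29% of the way along the stretch of the path in which the bonds change, the electronic energy at B3LYP-D3(BJ)/def2-SVP in the gas phase lies 22.2 kcal/mol above the complex of the two partners; N3-C6 measures 2.21 Å (bond order 0.26), N5-C8 measures 2.21 Å (0.28). The calculation has the climb to this saddle point at a barrier of 22.2 kcal/mol above the complex of the two partners, in electronic energy at B3LYP-D3(BJ)/def2-SVP in the gas phase. Alongside it stands a barrier of 25.6 kcal/mol above the complex of the two partners, in electronic energy at ωB97M-V/def2-TZVP//B3LYP-D3(BJ)/def2-SVP in the gas phase.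

How far have the two forming bonds come at the transition state? At the transition state the two forming bonds stand, on average, at 21% of their change in bond order; under 40% counts as early and over 60% as late, so it is early; the per cent of the stretch measures something else, the place on the way. And which of N5-C8 and N3-C6 has come further there? At the transition state, N5-C8 and N3-C6 are about equally far along.

Do the two bonds change together or one after the other? Along the path N5-C8 and N3-C6 change together. The path has a single stage. Where along the stretch is each of them half changed? N3-C6 is half changed at 56% of the stretch of the path in which the bonds change, and N5-C8 is half changed at 54% of that stretch.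

Take N3-C6 and N5-C8 again: 97% of the way along the stretch of the path in which the bonds change, the electronic energy at B3LYP-D3(BJ)/def2-SVP in the gas phase lies 44.8 kcal/mol below the complex of the two partners; N3-C6 measures 1.46 Å (bond order 1.15), N5-C8 measures 1.43 Å (1.21). From the point at 97% of that stretch the energy has 20.4 kcal/mol yet to fall to the minimum at the product end of the path. For the step the calculation has a reaction energy that comes to -65.2 kcal/mol between the minima at the two ends of the path, in electronic energy at B3LYP-D3(BJ)/def2-SVP in the gas phase.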